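Question: for the ring-forming addition of `C=C/C=C/OC` to `C/C=C/C#N`, how high is the barrier at each of four levels of theory, and how far does each other level stand from the one at which the structures were optimised?

Answer. Start with the groups on the reacting atoms. In the labelled diene `CO/[CH:5]=[CH:2]/[CH:7]=[CH2:9]` a methoxy group sits on C5, one end of the four-carbon chain; C2 and C7 are the inner carbons, and C9 is an unsubstituted methylene end. In the alkene `C/[CH:6]=[CH:1]/C#N` the cyano group sits on C1 and a methyl group on C6. The product `CO[C@@H:5]1[CH:2]=[CH:7][CH2:9][C@H:6](C)[C@H:1]1C#N` is a six-membered carbon ring in which the methoxy carbon is joined to the cyano carbon, and the former methylene end to the methyl-bearing carbon.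

The bonds that change can be read from these drawings. C9-C6 forms and C5-C1 forms. C9-C7 drops to a single bond, C2-C5 drops to a single bond, C6-C1 drops to a single bond, and C7-C2 rises to a double bond. At the saddle point the reacting atoms form a ring of six atoms, and the approach is exo.

One convention covers what comes next: the level is B3LYP-D3(BJ)/def2-SVP in the gas phase and the energies are given in electronic energy, unless something else is named; a barrier is counted from the separated molecules. The saddle point and the minima on both sides were optimised there, and the three remaining levels are single points on those structures. What is open is this: how high is the barrier at the geometry's own level, what does each of the three single-point levels give for it, and which way and by how much does each of them shift the number?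

The barriers come first. As the calculation has it, the barrier in electronic energy above the separated molecules in the gas phase, always with the saddle point and the minima on both sides as optimised at B3LYP-D3(BJ)/def2-SVP, comes to 12.0 kcal/mol at B3LYP-D3(BJ)/def2-SVP, 15.4 kcal/mol at B3LYP-D3(BJ)/def2-TZVP, 10.2 kcal/mol at PBE0-D3(BJ)/def2-SVP and 12.6 kcal/mol at PBE0-D3(BJ)/def2-TZVP.

The reaction energies follow in the same order of levels. The optimisation level yields a reaction energy in electronic energy between the separate, relaxed molecules of the two sides at B3LYP-D3(BJ)/def2-SVP in the gas phase that comes to -36.5 kcal/mol. With the second level comes a reaction energy in electronic energy between the separate, relaxed molecules of the two sides at B3LYP-D3(BJ)/def2-TZVP//B3LYP-D3(BJ)/def2-SVP in the gas phase that comes to -30.2 kcal/mol. The third level has a reaction energy in electronic energy between the separate, relaxed molecules of the two sides at PBE0-D3(BJ)/def2-SVP//B3LYP-D3(BJ)/def2-SVP in the gas phase that comes to -45.8 kcal/mol. For the fourth, the computed value is a reaction energy in electronic energy between the separate, relaxed molecules of the two sides at PBE0-D3(BJ)/def2-TZVP//B3LYP-D3(BJ)/def2-SVP in the gas phase that comes to -40.9 kcal/mol.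

Now the shifts of the barrier against the geometry's own level, again one level at a time. In electronic energy in the gas phase, the change from B3LYP-D3(BJ)/def2-SVP to B3LYP-D3(BJ)/def2-TZVP//B3LYP-D3(BJ)/def2-SVP raises the barrier, counted from the separated molecules, by 3.4 kcal/mol. In electronic energy in the gas phase, the change from B3LYP-D3(BJ)/def2-SVP to PBE0-D3(BJ)/def2-SVP//B3LYP-D3(BJ)/def2-SVP lowers the barrier, counted from the separated molecules, by 1.8 kcal/mol. In electronic energy in the gas phase, the change from B3LYP-D3(BJ)/def2-SVP to PBE0-D3(BJ)/def2-TZVP//B3LYP-D3(BJ)/def2-SVP moves the barrier, counted from the separated molecules, by 0.6 kcal/mol, which counts as about the same.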